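How far apart do two kinds of calculation put the barrier of this step, and what do I allow for on a next step of its kind?

Start from the drawing, with the groups on and next to the reacting atoms: `C[C:2](C)([C:5](=O)O)[CH:3](N)[NH2:1]>>C[C:2](C)=[CH:3]N.O=[C:5](O)[NH2:1]`. The class of this step gathers steps that start from one molecule, drawn from two public data sets and recomputed alike, in each of which, as here, a carbon-nitrogen bond forms, a carbon-carbon bond breaks, a carbon-nitrogen bond breaks and a carbon-carbon single bond becomes a double bond. In the steps of one class the same bonds change and the same ones share an atom; the members have at most 10 non-hydrogen atoms.

The one reactant is an open-chain carboxylic acid. C2 bears two methyl groups and is joined to the acid carbon C5 and to C3. C5 carries a carbonyl oxygen and a hydroxyl group. C3 bears one hydrogen and two amino groups, and the nitrogen of one of these is N1, with its two hydrogens. In the reactant N1 and C5 are linked through C3 and C2. In the step, N1 passes from C3 to C5: C5-N1 forms and C3-N1 breaks. C2-C5 breaks as well, and C2-C3 rises to a double bond. At the saddle point the reacting atoms N1, C5, C2 and C3 form a ring of four atoms. Two molecules come out of the step. One is an enamine, whose new double bond has the two methyl groups at C2 and the remaining amino group and the hydrogen at C3. The other is carbamic acid, in which C5 now bears N1 beside its carbonyl oxygen and hydroxyl group.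

The geometries come from B3LYP-D3(BJ)/def2-SVP; the barriers, electronic energies in the gas phase, count from the minimum at the reactant end of the path. Between M06-2X/def2-TZVP and ωB97M-V/def2-TZVP this step's barrier moves by -1.1 kcal/mol: from 48.7 kcal/mol to 47.6 kcal/mol. Among the 419 steps of its class computed alike the median move is +0.1 kcal/mol; between -1.2 kcal/mol and +1.2 kcal/mol lie eight of ten: this step lies inside that span. A small median move, +0.1 kcal/mol: the allowance is what to mind; for a next step of this class computed alike, add the class's median to its barrier at M06-2X/def2-TZVP and allow 1.3 kcal/mol either way for the barrier at ωB97M-V/def2-TZVP: eight of ten or more of the counted steps lay inside. Taken as it is, this step's barrier at M06-2X/def2-TZVP misses the one at ωB97M-V/def2-TZVP by 1.1 kcal/mol; with the median added the sum reads 48.8 kcal/mol and misses by 1.2 kcal/mol: within the allowance; for this one step adding the median widens the miss. The 419 steps counted include this step.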